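The question asks, for the step `C/[C:9]([CH3:2])=[CH:5]/[CH:8]=[N:6]/c1ccc(C#N)cc1>>C[C:9](=[CH2:2])/[CH:5]=[CH:8]\[NH:6]c1ccc(C#N)cc1`, how high the barrier stands, how long the two bonds to the moving hydrogen are at the transition state, and what that transition state looks like. The forecaster saw these structures and the bonds that change, along with the level, the medium and what was asked; it saw no number of the calculation.

In the reactant, C9 bears two methyl carbons, one of them C2 with H2 on it, and a double bond to C5. C5 is joined to C8, C8 carries a double bond to N6, and N6 bears a para-cyanophenyl ring. The step drawn here, read from left to right, is a [1,5] sigmatropic shift of hydrogen from a methyl group, cis to the imine carbon and facing the lone pair of nitrogen, to the nitrogen of a 1-azadiene, giving a dienamine. As drawn, the H2-C2 bond breaks and the H2-N6 bond forms. In the same step, C2-C9 and C5-C8 rise to double bonds, while C9-C5 and C8-N6 drop to single bonds.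

The forecaster reasoned that the chain would have to curl to bring H2 from C2 over to N6. It mistook the carbon-hydrogen bond of the methyl group, which is allylic, for an unactivated one, and so reasoned that the bond would be costly to break. It thought that nitrogen would help as the acceptor through its lone pair and its greater electronegativity. The product nitrogen should also push electron density into the cyanophenyl ring, and that should bring the barrier down somewhat. From this balance the forecaster inferred a figure for the barrier. The hydrogen should sit roughly midway between C2 and N6, since the two atoms were thought to be comparably able to hold it. The breaking H2-C2 bond should be stretched, and the forming H2-N6 bond should be the shorter of the two, since the forecaster pictured nitrogen as the smaller atom. The forecaster concluded that a roughly thermoneutral step should have a central transition state.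

The answer now takes the three items in turn, beginning with the question of how high the barrier stands. Unless something else is named, an energy here is an electronic energy at PBE0-D3(BJ)/def2-TZVP on geometries from B3LYP-D3(BJ)/def2-SVP in the gas phase and a barrier is counted from the reactant at its lowest located minimum. In the calculation, level after level on the same structures (the saddle point and the minima on both sides, from B3LYP-D3(BJ)/def2-SVP), the barrier in electronic energy above the reactant at its lowest located minimum in the gas phase reads 24.9 kcal/mol at B3LYP-D3(BJ)/def2-SVP, 26.6 kcal/mol at B3LYP-D3(BJ)/def2-TZVP, 30.2 kcal/mol at M06-2X/6-31G(d), 26.4 kcal/mol at ωB97X-D/def2-SVP and 24.2 kcal/mol at PBE0-D3(BJ)/def2-TZVP. The blind forecast of 33.0 kcal/mol for the barrier in electronic energy above the reactant at its lowest located minimum at PBE0-D3(BJ)/def2-TZVP//B3LYP-D3(BJ)/def2-SVP in the gas phase lies 8.8 kcal/mol over the calculated value. Between the two minima lies a reaction energy that comes to 0.7 kcal/mol in electronic energy between the reactant and the product, each at its lowest located minimum at PBE0-D3(BJ)/def2-TZVP//B3LYP-D3(BJ)/def2-SVP in the gas phase. At B3LYP-D3(BJ)/def2-SVP, in electronic energy, the SMD (solvation model based on density) continuum model of acetonitrile in place of the gas phase moves the barrier, counted from the reactant at its lowest located minimum, by 0.1 kcal/mol: the two values count as about the same. At B3LYP-D3(BJ)/def2-SVP, in electronic energy, the SMD (solvation model based on density) continuum model of toluene in place of the gas phase moves the barrier, counted from the reactant at its lowest located minimum, by 0.1 kcal/mol: the two values count as about the same.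

The second item is the pair of lengths, taken one bond at a time. The saddle point carries a single imaginary frequency of 1812i cm-1, and the motion in that mode belongs to the hydrogen between its two partners. Of the stretching of the two forming and breaking bonds in the imaginary mode, H2-N6 makes up 52%. The carbon side of the transfer comes first here: the optimised structures give H2-C2 measuring 1.10 Å at the reactant end of the path, and the saddle point has H2-C2 measuring 1.40 Å at the transition state. The forecast of 1.40 Å for H2-C2 is exactly the calculated value and counts as a hit. The nitrogen side comes next, with H2-N6 measuring 1.02 Å at the product end of the path, and the saddle point has H2-N6 measuring 1.33 Å at the transition state. The forecast of 1.33 Å for H2-N6 is exactly the calculated value and counts as a hit.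

The third item is the look of the transition state, and for it the electron distribution comes in. The charges are IAO charges and the bond orders are of Wiberg's kind, in the IAO basis, at B3LYP-D3(BJ)/def2-SVP. The moving hydrogen goes from 0.16 e on H2 at the reactant end of the path to 0.22 e on H2 at the transition state. The carbon it leaves goes from -0.39 e on C2 at the reactant end of the path to -0.46 e on C2 at the transition state. The nitrogen it reaches goes from -0.28 e on N6 at the reactant end of the path to -0.25 e on N6 at the transition state. The two bonds to hydrogen stand at an H2-N6 bond order of 0.44 and an H2-C2 bond order of 0.45. Along the chain the saddle point has a C2-C9 bond order of 1.34 and a C5-C8 bond order of 1.39. Next to these stand a C9-C5 bond order of 1.41 and a C8-N6 bond order of 1.46. Measured against the ends of the path, H2-N6 has covered 50% of the way to its product bond order, and H2-C2 has covered 53% of the way to its product bond order. The two forming and breaking bonds have made 51% of their change in bond order on average, with a synchronicity of 0.96 at the transition state. At the transition state, H2-C2 and H2-N6 are about equally far along, and along the path the bonds change in one stage. The blind forecast that the transition state would be central holds: the transition state is central.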